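`O=[C:3]1O[CH2:5][C:9](O)=[C:6]1O`

Two ring bonds have to go and one has to come: C5-C9 breaks, C3-C6 breaks, and C5-C3 forms. The starting molecule is `O=[C:3]1O[CH2:5][C:9](O)=[C:6]1O`, a ring of five atoms in which the carbonyl carbon C3 is joined through the ring oxygen to the methylene carbon C5, while C9 and C6, each bearing a hydroxyl group, share a double bond and close the ring between C5 and C3.

What is left when these bonds have changed? C3, the ring oxygen and C5 make up a ring of three atoms, `O=[C:3]1O[CH2:5]1`. C6 and C9 leave as a fragment of their own, `O[C:6]#[C:9]O`, drawn with a triple bond where the reactant has a double one.

Which atoms take part at the saddle point? They are C3, C5, C9 and C6, and at the transition state these reacting atoms form a ring of four atoms. The ring oxygen keeps both of its bonds throughout.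

How high is the climb, and what does the separation into two fragments cost? A convention is needed at this point: the level is B3LYP-D3(BJ)/def2-SVP in the gas phase and the energies are given in electronic energy, unless something else is named; a barrier is counted from the minimum at the reactant end of the path. For the climb the calculation gives a barrier of 135.2 kcal/mol in electronic energy above the minimum at the reactant end of the path at B3LYP-D3(BJ)/def2-SVP in the gas phase. For the whole step it gives a reaction energy of 96.2 kcal/mol in electronic energy between the minima at the two ends of the path at B3LYP-D3(BJ)/def2-SVP in the gas phase.

The saddle point and the minima on both sides were optimised once only, and every further level is a single point on those structures. How much does the number move when the dispersion term is left off the same functional? The calculation gives a barrier of 134.9 kcal/mol in electronic energy above the minimum at the reactant end of the path at B3LYP/def2-SVP//B3LYP-D3(BJ)/def2-SVP in the gas phase. Set against the starting value, going from B3LYP-D3(BJ)/def2-SVP to B3LYP/def2-SVP//B3LYP-D3(BJ)/def2-SVP, in electronic energy in the gas phase, moves the barrier, counted from the minimum at the reactant end of the path, by 0.3 kcal/mol, which counts as about the same. The step as a whole comes out with a reaction energy of 94.5 kcal/mol in electronic energy between the minima at the two ends of the path at B3LYP/def2-SVP//B3LYP-D3(BJ)/def2-SVP in the gas phase.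

What does another functional with another basis set give? The calculation yields a barrier of 137.9 kcal/mol in electronic energy above the minimum at the reactant end of the path at M06-2X/def2-TZVP//B3LYP-D3(BJ)/def2-SVP in the gas phase. As for the change, going from B3LYP-D3(BJ)/def2-SVP to M06-2X/def2-TZVP//B3LYP-D3(BJ)/def2-SVP, in electronic energy in the gas phase, raises the barrier, counted from the minimum at the reactant end of the path, by 2.7 kcal/mol. Beside it stands a reaction energy of 93.1 kcal/mol in electronic energy between the minima at the two ends of the path at M06-2X/def2-TZVP//B3LYP-D3(BJ)/def2-SVP in the gas phase.

And the remaining functional, with that same basis set? Here the calculation gives a barrier of 137.7 kcal/mol in electronic energy above the minimum at the reactant end of the path at ωB97M-V/def2-TZVP//B3LYP-D3(BJ)/def2-SVP in the gas phase. For the step as a whole it gives a reaction energy of 96.5 kcal/mol in electronic energy between the minima at the two ends of the path at ωB97M-V/def2-TZVP//B3LYP-D3(BJ)/def2-SVP in the gas phase. As for the barrier, going from B3LYP-D3(BJ)/def2-SVP to ωB97M-V/def2-TZVP//B3LYP-D3(BJ)/def2-SVP, in electronic energy in the gas phase, raises the barrier, counted from the minimum at the reactant end of the path, by 2.5 kcal/mol.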